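`C[C@@H:7]1[CH:2]=[C:8](c2ccc([N+](=O)[O-])cc2)[CH2:9][O:5][C:4]1=O`

Start with the bonds, C7-C4 and C9-O5, and ask what has to be made and broken across this step: `C[C@@H:7]1[CH:2]=[C:8](c2ccc([N+](=O)[O-])cc2)[CH2:9][O:5][C:4]1=O>>C/[CH:7]=[CH:2]/[C:8](c1ccc([N+](=O)[O-])cc1)=[CH2:9].O=[C:4]=[O:5]`. As drawn, from left to right, this step is a retro-hetero-Diels-Alder loss of carbon dioxide from a 3,6-dihydro-2-pyranone to a diene.

What do you have on the left? One molecule, a six-membered ring of five carbons and one oxygen: C4, C7, C2, C8, C9 and O5, in that order around it. C4 carries a carbonyl oxygen outside the ring and O5 inside it: you are looking at a cyclic ester. The one double bond of the ring lies between C2 and C8.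

And on the right? Two molecules. One is carbon dioxide, built from C4, O5 and the carbonyl oxygen. The other is the diene, an open chain of the four carbons C7, C2, C8 and C9.

Which bonds are gone? C7-C4 breaks and C9-O5 breaks. Which are new? No two atoms that stand apart on the left are joined on the right; the change lies between neighbours. C7-C2 rises to a double bond, C8-C9 rises to a double bond and O5-C4 rises to a double bond, while C2-C8 drops to a single bond.

What sits at the reacting atoms? C7 bears a methyl group and one hydrogen, and on the left it is a stereocentre. C2 bears one hydrogen. C8 bears a phenyl ring with a nitro group para to the point of attachment. C9 bears two hydrogens and becomes the methylene end of the diene. The C7-C2 double bond is drawn trans, with the methyl group and C8 on opposite sides.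

By reaction energy is meant the difference between the separate, relaxed molecules of the two sides; the geometries come from B3LYP-D3(BJ)/def2-SVP and stay the same at both levels; the comparison is of electronic energies in the gas phase. At B3LYP-D3(BJ)/def2-SVP this step's reaction energy is 0.8 kcal/mol; at B3LYP-D3(BJ)/def2-TZVP it is -6.2 kcal/mol: the reaction energy shifts by -7.0 kcal/mol; the two levels give the reaction energy opposite signs. In this class, with 492 steps counted, the shift has its median at -6.4 kcal/mol; -7.1 kcal/mol to -5.9 kcal/mol holds eight of ten; this step, one of those counted, lies inside that span. As to a further step of the class, its reaction energy at B3LYP-D3(BJ)/def2-SVP less 6.4 kcal/mol stands for the one at B3LYP-D3(BJ)/def2-TZVP, allowing 0.7 kcal/mol, as far as that span reaches from the median; the margin is on the shift between the two levels alone, not on how accurate either level is. Worked on this step, 0.8 kcal/mol less 6.4 kcal/mol makes -5.6 kcal/mol; at B3LYP-D3(BJ)/def2-TZVP the calculation gives -6.2 kcal/mol, a gap of 0.6 kcal/mol, inside the margin.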